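`C[S:5][O:7][C@@H:4](c1ccc(Cl)cc1)[C:3]#[CH:1]`

C1-S5 has to be made and C4-O7 has to be broken in `C[S:5][O:7][C@@H:4](c1ccc(Cl)cc1)[C:3]#[CH:1]>>C[S@:5]([CH:1]=[C:3]=[CH:4]c1ccc(Cl)cc1)=[O:7]`.

As drawn, from left to right, this step is a [2,3]-sigmatropic rearrangement of a propargylic sulfenate to an allenyl sulfoxide.

What does the reactant hold at its reacting atoms? S5 carries a methyl group and is joined to O7, and O7 is joined to C4. C4 is the stereocentre as drawn: it bears one hydrogen, a para-chlorophenyl ring, O7 and C3. C3 is the inner carbon of a terminal alkyne, and its triple bond runs to C1, which bears one hydrogen.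

How far apart are the two ends that must join? S5 and C1 share no bond in the reactant, and the chain between them passes through O7, C4 and C3.

What is new in the product? C1-S5 forms and C4-O7 breaks. O7-S5 rises to a double bond, C3-C4 rises to a double bond, and C1-C3 drops to a double bond. S5 now bears the methyl group, O7 and C1, and it is the stereocentre as drawn. C1, C3 and C4 form an allene, with one hydrogen on C1, and one hydrogen and the para-chlorophenyl ring on C4.

The geometries come from B3LYP-D3(BJ)/def2-SVP; the barriers, electronic energies in the gas phase, count from the reactant at its lowest located minimum.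

At B3LYP-D3(BJ)/def2-SVP this step's barrier is 18.2 kcal/mol, at B3LYP-D3(BJ)/def2-TZVP 13.0 kcal/mol: a move by -5.2 kcal/mol.

For that change the class's median is -5.2 kcal/mol over 138 steps computed alike; eight of ten lie between -6.1 kcal/mol and -4.3 kcal/mol; this step lies inside that span.

What carries over to a next step computed alike is the barrier at B3LYP-D3(BJ)/def2-SVP plus the class's median, with an allowance of 0.9 kcal/mol, as an estimate of the barrier at B3LYP-D3(BJ)/def2-TZVP: eight of ten or more of the counted steps lay inside.

By themselves this step's two barriers differ by 5.2 kcal/mol; the sum with the median is 13.0 kcal/mol, 0.0 kcal/mol the distance left: within the allowance.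

The 138 steps counted include this step.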